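Take nothing on trust, and start at the reactant end of the path, where every bond is still as drawn: `FC(F)(F)c1cccc(-c2cc[c:3]3c(c2)[c:6]([C:2](=[O:7])[O-:10])[n:8][o:5]3)c1>>[O:7]=[C:2]=[O:10].FC(F)(F)c1cccc(-c2cc[c:3]([O-:5])c([C:6]#[N:8])c2)c1`. What does the drawing actually say? On the left stands one anion. Its five-membered ring holds C6, N8, O5, C3 and one further ring carbon. That ring is fused to a benzene ring, which carries a second benzene ring with a trifluoromethyl group on it. C6 bears the carboxylate carbon C2, with O7 and O10 on it, and the negative charge is drawn on O10. N8 and O5 are bonded to each other inside the ring, and O5 is also bonded to C3. On the right stand two species. C2 is now in carbon dioxide, with O7 and O10. C6 and N8 form a cyano group on the benzene ring, and O5 stands on C3 with the negative charge.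

Count what must go: two bonds break, C2-C6 and N8-O5. The drawing names them and stops there; heights and sequence are for the calculation to supply. As drawn, from left to right, this step is a Kemp decarboxylation, in which a 1,2-benzisoxazole-3-carboxylate loses carbon dioxide as the N-O bond breaks, drawn as one step.

Two conventions hold from here on. Unless something else is named, barriers are counted from the minimum at the reactant end of the path and given in electronic energy, in a conductor-like polarizable continuum model of acetonitrile, at B3LYP-D3(BJ)/ma-def2-SVP (with p functions on hydrogen); the geometries were optimised in that medium too. By bond order is meant the Wiberg bond order in the IAO basis.

Now to the atoms. How far apart are C2 and C6, and N8 and O5, at a point on the climb? 26% into the stretch of the path in which the bonds change, the electronic energy at B3LYP-D3(BJ)/ma-def2-SVP (with p functions on hydrogen) in a conductor-like polarizable continuum model of acetonitrile stands at 13.2 kcal/mol above the minimum at the reactant end of the path; C2-C6 is 1.61 Å long (bond order 0.78), N8-O5 is 1.77 Å long (0.75).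

Where on this stretch does the transition state lie? 55% of the stretch of the path in which the bonds change lies before the transition state. And how high is it? The climb comes out as a 20.0 kcal/mol barrier at B3LYP-D3(BJ)/ma-def2-SVP (with p functions on hydrogen) in a conductor-like polarizable continuum model of acetonitrile, in electronic energy, above the minimum at the reactant end of the path. Beside it stands a 28.0 kcal/mol barrier at ωB97M-V/def2-TZVP//B3LYP-D3(BJ)/ma-def2-SVP (with p functions on hydrogen) in a conductor-like polarizable continuum model of acetonitrile, in electronic energy, above the minimum at the reactant end of the path.

How much of the change in the two breaking bonds has happened there? The two breaking bonds have made 56% of their change in bond order at the transition state, on average: by that measure (under 40% early, over 60% late) it is central; where it lies on the way, in per cent of the stretch, is another measure.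

Do C2-C6 and N8-O5 change together, or one after the other? Along the path N8-O5 changes before C2-C6. At what place has each bond made its half? N8-O5 has made half of its change by 43% of the stretch of the path in which the bonds change, and C2-C6 has made half of its change by 59% of that stretch. And at the saddle point itself, which of the two stands further along? At the transition state, N8-O5 is further along than C2-C6.

What remains between C2 and C6, and between N8 and O5, on the far side of the climb? 99% into the stretch of the path in which the bonds change, the electronic energy at B3LYP-D3(BJ)/ma-def2-SVP (with p functions on hydrogen) in a conductor-like polarizable continuum model of acetonitrile stands at 3.6 kcal/mol above the minimum at the reactant end of the path; C2-C6 is 2.28 Å long (bond order 0.07), N8-O5 is 2.51 Å long (0.04). The point at 99% of that stretch is not the path's end: its energy stands 27.9 kcal/mol above the minimum at the product end of the path. The drawn reaction carries a -24.3 kcal/mol reaction energy at B3LYP-D3(BJ)/ma-def2-SVP (with p functions on hydrogen) in a conductor-like polarizable continuum model of acetonitrile, in electronic energy, between the minima at the two ends of the path.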